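The reaction as drawn is `[C@]12(CN(CC1)Cc1c(CN2C)[c:9]c(OC[CH:5]=[CH2:1])cc1)c1ccccc1>>C1[C@@]2(c3ccccc3)CN(Cc3ccc4[c:9](c3CN2C)[CH2:1][CH:5]CO4)C1`. C9 is the ring carbon that carries the unpaired electron. One of its ring neighbours bears the ether oxygen of the allyl group, and the other bears a methylene group bonded to the methyl-bearing nitrogen. C1 is the terminal methylene of the allyl group, and C5 is its neighbour in the double bond, linked through a further methylene to the ether oxygen. The bond C1-C9 forms, C1-C5 falls to a single bond, and the unpaired electron stands on C5 in the product. As drawn, the step is a six-membered ring closure by an aryl radical on an allyl group.

The forecaster reasoned that the aryl radical would be very reactive. It argued that gaining a strong carbon-carbon bond at the cost of a pi bond should release much energy, so the transition state should come early, with a long forming bond. Attack at the unsubstituted terminus should be easy, but the short tether should make it hard to bring C1 over the radical orbital. The chain would have to twist, and that twist should carry a cost in energy. To the forecaster, freezing the rotors of the allyl chain would add an entropic term to an intrinsic electronic barrier.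

The double bond of the reactant shows C1-C5 measuring 1.32 Å at the start of the path. The saddle point has C1-C9 at 2.32 Å in the transition structure and C1-C5 measuring 1.34 Å at the saddle point. The forecast of 2.30 Å for C1-C9 lay 0.02 Å too short. The product has C1-C9 at 1.52 Å at the product end and C1-C5 measuring 1.48 Å in the path's last minimum.

Turning to the energies, gas-phase free energy (low modes treated after Grimme, 298 K, 1 atm) is meant, counted from the minimum at the start of the path. The energies and coordinates were produced by the neural network potential OrbMol v2. The step has a barrier that comes to 8.0 kcal/mol. The blind guess of 8.5 kcal/mol for the barrier was 0.5 kcal/mol too high. On the product side stands a reaction energy of -35.3 kcal/mol between the minima at either end. The path began from one starting conformer. The potential imitates ωB97M-V in def2-TZVPD.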